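The problem as it is set: in `CC(=O)[N:8]=[O:1].C[O:5][CH2:9][CH3:7]>>[CH2:7]=[CH2:9].CC(=O)[N:8]([OH:1])[O:5]C`, the acyl nitroso compound `CC(=O)[N:8]=[O:1]` meets the ether `[CH3:7][CH2:9][O:5]C` and gives `[CH2:7]=[CH2:9]` and `C[O:5][N:8]([OH:1])C(C)=O`. How high is the barrier, and which of the two forming bonds, O5-N8 or H7-O1, is further along at the transition state? The RGD1 data set reports no path followed from this saddle point at a DFT level; it assigned the saddle point to this reaction with a trained classifier. The saddle point and the energies are the set's: electronic energies at B3LYP-D3/TZVP in the gas phase, each side as the set optimised it, each molecule on its own. Ours, at B3LYP-D3(BJ)/def2-SVP on the set's geometries, are the bond orders (Wiberg, IAO basis) and the IAO charges.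

The solution begins with the drawn structures. In the reactants H7 sits on C7, and C9 carries the methoxy oxygen O5. In the products the former H7 is bonded to O1 and O5 to N8. Two bonds form, O5-N8 and H7-O1, and two bonds break, C7-H7 and C9-O5. The nitrogen-oxygen double bond of the nitroso group is drawn single in the product, and the two methylene carbons are left as ethylene. The reacting atoms make a ring of six at the transition state.

What would one expect from the structures alone? The forecaster reasoned that the acetyl carbonyl makes O1 a weaker base, so that the hydrogen transfer would get no strong assistance. The forecaster judged the hydrogens on C7 to be unactivated and thought that the ether carbon-oxygen bond is strong and lacks leaving-group stabilisation. Breaking both was expected to cost more than an ordinary nitroso ene reaction. The forecaster pictured the hydrogen near the middle of its transfer. It reasoned that C9-O5 should be stretched considerably before the new bonds repay the cost.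

On the energy, the calculation gives a barrier above the separate reactants that comes to 57.3 kcal/mol. The blind forecast of 40.0 kcal/mol for the barrier lies 17.3 kcal/mol under the calculated value. Between the two sides stands a reaction energy that comes to 11.9 kcal/mol. The back reaction has a 45.4 kcal/mol reverse barrier above the separate products.

The geometry comes next. The optimised saddle point has 1.55 Å for O5-N8 and 1.40 Å for H7-O1 and 1.27 Å for C7-H7 and 1.91 Å for C9-O5 at the transition state. For the hydrogen transfer, the forecast of 1.30 Å for H7-O1 is 0.10 Å shorter than the calculated value and counts as a hit. On the breaking ether bond: the forecast of 2.05 Å for C9-O5 is 0.14 Å longer than the calculated value and counts as a hit.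

The remaining question concerns the two forming bonds, and the bond orders address it: the bond order of O5-N8 at the transition state, 0.75, is larger than that of H7-O1, 0.32. As shares of the change, O5-N8 stands at 76% of its change in bond order at the transition state, and H7-O1 stands at 37% of its change in bond order. Over all four bonds, the four forming and breaking bonds have made 53% of their change in bond order on average.

In short: a barrier of 57.3 kcal/mol above the separate reactants at B3LYP-D3/TZVP; O5-N8 further along than H7-O1 at the transition state.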